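Reaction as drawn, with the groups at the reacting atoms to be read off it: `C[N+:7](C)([O-:4])[CH2:2]/[CH:3]=[CH:8]/C(F)(F)F>>C[N:7](C)[O:4][C@@H:8](C(F)(F)F)[CH:3]=[CH2:2]`. The step drawn here, read from left to right, is a [2,3]-Meisenheimer rearrangement of an allylic amine oxide. On the left, N7 carries two methyl groups, O4 and the methylene carbon C2. N7 has a formal positive charge and O4 a formal negative charge, so the molecule is neutral overall. C2 is joined to C3, and C3 is double-bonded to C8, with C2 and the trifluoromethyl group trans across that double bond. C8 bears one hydrogen and the trifluoromethyl group. On the way to the right side, C8-O4 forms and C2-N7 breaks. In the same step, C3-C2 rises to a double bond and C8-C3 drops to a single bond. The product is a hydroxylamine ether with no formal charges, with O4 standing between N7 and C8. C8 is a stereocentre, drawn with one defined configuration and bonded to O4, the trifluoromethyl group, C3 and one hydrogen. C2 is a terminal methylene end. The level is B3LYP-D3(BJ)/def2-SVP throughout, and the kind of energy is electronic; as its zero a barrier has the reactant at its lowest located minimum; the structures are the gas-phase ones throughout, and a solvent model is laid on them in single-point calculations. This step's barrier is 13.8 kcal/mol in a conductor-like polarizable continuum model of acetonitrile and 12.9 kcal/mol in the SMD (solvation model based on density) continuum model of acetonitrile; that makes a shift of -0.9 kcal/mol. Across the 89 steps counted in this class, the same change of model shifts the barrier by -1.0 kcal/mol in the median, and by -1.5 kcal/mol to -0.8 kcal/mol in eight of ten; this step, itself not counted, lies within that span. If a further step of this class is in question, the barrier in the conductor-like model of acetonitrile less 1.0 kcal/mol serves as the estimate of the one in the SMD model of acetonitrile, plus or minus 0.5 kcal/mol (so far does the span reach from its median); the margin tells how well the one model's barrier can stand in for the other's, nothing on either model's accuracy. Worked through for this step, 13.8 kcal/mol less 1.0 kcal/mol equals 12.8 kcal/mol, while the SMD model of acetonitrile gives 12.9 kcal/mol; the two lie 0.1 kcal/mol apart, inside the margin; had nothing been taken off, 0.9 kcal/mol would lie between the two. On the same geometries the more reliable ωB97M-V/def2-TZVP puts this step's gas-phase barrier 10.5 kcal/mol higher than B3LYP-D3(BJ)/def2-SVP does.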